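Start with the groups on the reacting carbons. The diene `[CH2:1]=[CH:8]/[CH:6]=[CH:5]/C(F)(F)F` carries a trifluoromethyl group on C5, while its other end, C1, is a plain methylene. The partner `CC(=O)/[CH:2]=[CH:4]/Cl` has an acetyl group on C2 and a chlorine on C4. In the product `CC(=O)[C@H:2]1[C@H:5](C(F)(F)F)[CH:6]=[CH:8][CH2:1][C@@H:4]1Cl` a six-membered carbon ring has closed. Two bonds make it: C1-C4 forms and C5-C2 forms. C8-C6 rises to a double bond, and C1-C8, C6-C5 and C4-C2 each drop to a single bond. The saddle point is a ring of six reacting atoms, exo, with the diene s-cis.

How high is the barrier? And which barrier is meant: which kind of energy, and counted from where?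

For everything below, the level is ωB97M-V/def2-TZVP//B3LYP-D3(BJ)/def2-SVP in the gas phase and the energies are given in electronic energy, unless something else is named; a barrier is counted from the separated molecules. On that footing the calculation finds an 18.8 kcal/mol barrier in electronic energy above the separated molecules at ωB97M-V/def2-TZVP//B3LYP-D3(BJ)/def2-SVP in the gas phase.

Now the kinds of energy in turn. Adding the vibrations at rest leads to a 20.5 kcal/mol barrier in electronic energy with zero-point energy above the separated molecules at ωB97M-V/def2-TZVP//B3LYP-D3(BJ)/def2-SVP in the gas phase. Next comes a 19.7 kcal/mol barrier in enthalpy above the separated molecules at ωB97M-V/def2-TZVP//B3LYP-D3(BJ)/def2-SVP in the gas phase. With the free energy the same saddle point shows a 34.1 kcal/mol barrier in free energy (harmonic, 1 atm) above the separated molecules at ωB97M-V/def2-TZVP//B3LYP-D3(BJ)/def2-SVP in the gas phase. What does the handling of the soft vibrations do to this figure? Treated the other way, they lead to a 35.1 kcal/mol barrier in free energy (low modes after Grimme, 1 atm) above the separated molecules at ωB97M-V/def2-TZVP//B3LYP-D3(BJ)/def2-SVP in the gas phase.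

Then the standard state. For a dissolved species the standard state of a free energy is a fixed reference concentration of one mole per litre, whereas a gas is referred to a fixed reference pressure. Changing the reference on the harmonic value brings a 32.2 kcal/mol barrier in free energy (harmonic, 1 M) above the separated molecules at ωB97M-V/def2-TZVP//B3LYP-D3(BJ)/def2-SVP in the gas phase, and on the other treatment it is a 33.2 kcal/mol barrier in free energy (low modes after Grimme, 1 M) above the separated molecules at ωB97M-V/def2-TZVP//B3LYP-D3(BJ)/def2-SVP in the gas phase.

What remains is the starting point of the count. From where else can the climb be counted, once the two molecules have met? For that second starting point the climb is a 23.1 kcal/mol barrier in electronic energy above the complex of the two partners at ωB97M-V/def2-TZVP//B3LYP-D3(BJ)/def2-SVP in the gas phase. In free energy the result is a 26.8 kcal/mol barrier in free energy (harmonic, 1 atm) above the complex of the two partners at ωB97M-V/def2-TZVP//B3LYP-D3(BJ)/def2-SVP in the gas phase. How far apart do the two zeros lie at the level of the geometry? There, counted from the complex of the two partners the barrier in electronic energy at B3LYP-D3(BJ)/def2-SVP in the gas phase is 7.0 kcal/mol higher than counted from the separated molecules. Keep basis-set superposition in mind: with a double-zeta basis, partners that sit close use each other's basis functions, so the complex and the saddle point both come out a few kcal/mol too low relative to the separated molecules.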